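Start with what is drawn, since that much needs no trust in anyone: `C[N+:9](=[CH2:3])[CH2-:4].c1coc([C:5]#[CH:7])n1>>C[N:9]1[CH2:3][CH:7]=[C:5](c2ncco2)[CH2:4]1`. In this hydrogen member the ylide `[CH2:3]=[N+:9]([CH2-:4])C` has two hydrogens on C3 and two on C4. Both carbons are bonded to N9, which also carries a methyl group. The alkyne `[CH:7]#[C:5]c1ncco1` has a hydrogen on C7 and the oxazole ring on C5. The bonds C3-C7 and C4-C5 form, and the product `C[N:9]1[CH2:3][CH:7]=[C:5](c2ncco2)[CH2:4]1` holds a five-membered ring. The ethyl member differs in one place: its ylide `[CH2-:4]/[N+:9](C)=[CH:3]\CC` bears an ethyl group on C3 in place of one hydrogen. The group thus sits directly on an atom that gains a bond.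

What should that one group do to the barrier? The forecaster reasoned that C3 would turn tetrahedral while bonding to C7, and that an alkyl group there should cost something. It thought the ethyl group would give up some stabilisation as C3 twists. Against this, the ethyl group should donate into the ylide and help the reaction mildly. The forecaster concluded that these costs would outweigh the donation and that the hydrogen member would have the lower barrier. It guessed a figure for the gap too.

Now the energies: unless the sentence names something else, read every energy as electronic energy at ωB97M-V/def2-TZVP on geometries from B3LYP-D3(BJ)/def2-SVP in the gas phase and every barrier as measured from the separated molecules. The ordering of the two barriers: the blind forecast that the hydrogen member would have the lower barrier holds: the barrier in electronic energy above the separated molecules at ωB97M-V/def2-TZVP//B3LYP-D3(BJ)/def2-SVP in the gas phase for the hydrogen member, -3.9 kcal/mol, is lower than that for the ethyl member, -2.0 kcal/mol. The blind forecast of 2.0 kcal/mol for the gap by which the hydrogen member would lie below the other, both barriers taken in electronic energy above the separated molecules at ωB97M-V/def2-TZVP//B3LYP-D3(BJ)/def2-SVP in the gas phase, came out 0.1 kcal/mol too large, which counts as a hit. The barrier in electronic energy above the separated molecules at ωB97M-V/def2-TZVP//B3LYP-D3(BJ)/def2-SVP in the gas phase of the ethyl member lies 1.9 kcal/mol above that of the hydrogen member.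

A gap alone says nothing about where the structures part, and that has to be asked bond by bond. The ethyl group stands on C3. The bond to ask about next is C3-C7. How long is it at each saddle point? C3-C7 at the transition state of the hydrogen member, 2.47 Å, is longer than that bond at the transition state of the ethyl member, 2.41 Å.

The second new bond, C4-C5, lies at the other end of the ylide. Two things must be known here: its length, and how far each new bond has come. For the second of these, bond orders are Wiberg bond orders in the IAO basis, at B3LYP-D3(BJ)/def2-SVP. The two members are about the same in the C4-C5 distance, the share of its change in bond order that C3-C7 has made and the share of its change in bond order that C4-C5 has made, all at the transition state.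

Within one member, how do the two distances stand against each other? C4-C5 at the transition state of the hydrogen member, 2.70 Å, is longer than C3-C7, 2.47 Å, and C3-C7 at the transition state of the ethyl member, 2.41 Å, is shorter than C4-C5, 2.71 Å.

Where on the path do these saddle points sit? The transition state is early in both members.

And where does the step end? The reaction energy in electronic energy between the separate, relaxed molecules of the two sides at ωB97M-V/def2-TZVP//B3LYP-D3(BJ)/def2-SVP in the gas phase for the hydrogen member, -93.7 kcal/mol, is lower than that for the ethyl member, -91.7 kcal/mol.

One doubt remains: how far does the gap hang on the method? The barrier in electronic energy above the separated molecules at B3LYP-D3(BJ)/def2-SVP in the gas phase for the ethyl member, -5.7 kcal/mol, is higher than that for the hydrogen member, -7.1 kcal/mol.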